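I start where the forecaster started. It could see the structures, the bonds that change, the level and the medium. It could see no number from the calculation. So I begin with the drawing alone.

The step as drawn runs `CC[S:6][O:3][CH2:4][C:8]#[C:9]COC(C)=O>>CC[S@@:6](=[O:3])[C:9](COC(C)=O)=[C:8]=[CH2:4]`.

The step drawn here, read from left to right, is a [2,3]-sigmatropic rearrangement of a propargylic sulfenate to an allenyl sulfoxide.

I read the left side atom by atom. An ethyl group sits on S6. S6 is bonded to O3, and O3 is bonded to the methylene carbon C4. C4 is bonded to the alkyne carbon C8, and C8 is triple-bonded to C9. C9 carries a methylene that holds the ester group.

Now the right side. S6 keeps its ethyl group and keeps O3. C9 keeps its methylene and the ester group. C4 has two hydrogens on both sides of the arrow. C8 bears no hydrogen on either side.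

What has changed? One bond forms: C9-S6. One bond breaks: C4-O3. C8-C4 rises to a double bond. O3-S6 rises to a double bond. The triple bond C9-C8 is drawn double on the right. The atoms S6, O3, C4, C8 and C9 form a ring of five at the transition state. That settles the drawing, and I move on.

Next I retell the forecaster's thinking and add nothing of mine. The forecaster reasoned that the sulfoxide sulfur-oxygen bond would be much stronger than the sulfenate arrangement. It concluded that the step should run clearly downhill. It reasoned that a downhill concerted step should have an early transition state. It pictured the C4-O3 bond as only partly stretched at that point. It pictured the new C9-S6 contact as still long. The forecaster argued that the large lone pairs of sulfur should overlap well with the alkyne. It thought the downhill drive should ease the barrier further.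

Now I turn to the calculation. It locates a saddle point with a single imaginary frequency of 350i cm-1, and the path has a single stage.

I take the bond that breaks. I begin with C4-O3 measuring 1.42 Å at the reactant end of the path and go on to C4-O3 measuring 1.78 Å at the transition state.

The forecast of 1.85 Å for C4-O3 came out 0.07 Å too long, which counts as a hit.

Now the bond that forms. The optimised structure has C9-S6 measuring 2.08 Å.

The forecast of 2.45 Å for C9-S6 came out 0.37 Å too long.

The path then brings C9-S6 measuring 1.86 Å at the product end of the path.

I need a second scale now. By bond order is meant the Wiberg bond order in the IAO basis, by charge the IAO charge, at B3LYP-D3(BJ)/def2-SVP. The two reacting bonds show a bond order of 0.58 for C9-S6 at the transition state and a bond order of 0.55 for C4-O3.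

How far has each bond come? C9-S6 stands at 73% of its change in bond order, and C4-O3 stands at 43% of its change in bond order. On average the two forming and breaking bonds stand at 58% of their change in bond order.

The blind forecast that the transition state would be early does not hold: the transition state is central.

I compare the two bonds directly. C9-S6 is further along than C4-O3 at the transition state.

I look at the motion at the saddle point. C4-O3 makes up 95% of the stretching of the two forming and breaking bonds in the imaginary mode, and C9-S6 makes up 5% of the stretching of the two forming and breaking bonds in the imaginary mode.

Three other bonds come next. I find a bond order of 1.38 for C8-C4 at the transition state, a bond order of 1.07 for O3-S6 and a bond order of 2.14 for C9-C8.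

Then the charges, atom by atom. On sulfur I set S6 with a charge of 0.30 e at the reactant end of the path beside S6 with a charge of 0.76 e at the transition state. On oxygen I set O3 with a charge of -0.50 e at the reactant end of the path beside O3 with a charge of -0.65 e at the transition state.

One question remains: how high is the climb? Energies are given in electronic energy at PBE0-D3(BJ)/def2-SVP//B3LYP-D3(BJ)/def2-SVP in the gas phase and a barrier is counted from the reactant at its lowest located minimum, unless something else is named. The calculation gives a 16.8 kcal/mol barrier at PBE0-D3(BJ)/def2-SVP//B3LYP-D3(BJ)/def2-SVP in the gas phase, in electronic energy, above the reactant at its lowest located minimum.

The blind forecast of 15.0 kcal/mol for the barrier in electronic energy above the reactant at its lowest located minimum at PBE0-D3(BJ)/def2-SVP//B3LYP-D3(BJ)/def2-SVP in the gas phase came out 1.8 kcal/mol too low, which counts as a hit.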